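Five atoms make up the ring in which the bonds change at the saddle point of `C[CH:9]=[N+:5]=[N-:7].C[C:4]#[C:6]C1CCCC1>>C[C@@H:9]1[N:5]=[N:7][C:6](C2CCCC2)=[C:4]1C`: C9, N5, N7, C6 and C4. The step drawn here, read from left to right, is a 1,3-dipolar cycloaddition of a diazo compound to an alkyne. In `C[CH:9]=[N+:5]=[N-:7]` the carbon C9 carries a methyl group and one hydrogen and is doubly bonded to N5, the middle nitrogen with the formal positive charge; N7, at the end of the chain, holds the formal negative charge. In `C[C:4]#[C:6]C1CCCC1` the triple bond C4-C6 has a methyl group on C4 and a cyclopentyl ring on C6. Two bonds form, C9-C4 and N7-C6, so each end of the three-atom chain joins one alkyne carbon. C9-N5 drops to a single bond. C4-C6 is drawn triple on the left of the arrow and double on the right, where C6 still bears the cyclopentyl ring and C4 the methyl group. The product has no formal charges, and N5 and N7 stand in a double bond.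

The search for the saddle point and for the minima on both sides ran at B3LYP-D3(BJ)/def2-SVP, and each other level named below is a single point on those geometries. How high is the barrier of this step at the level of the geometry? What do the other levels give for the same saddle point, and what for the energy of the whole step? How far does each barrier lie from the value at the geometry's own level?

The level is B3LYP-D3(BJ)/def2-SVP in the gas phase, the energies are given in electronic energy and a barrier is counted from the separated molecules, unless something else is named. For the step as drawn, the calculation gives a 14.1 kcal/mol barrier at B3LYP-D3(BJ)/def2-SVP in the gas phase, in electronic energy, above the separated molecules. The first single point yields a 21.6 kcal/mol barrier at B3LYP/def2-SVP//B3LYP-D3(BJ)/def2-SVP in the gas phase, in electronic energy, above the separated molecules. The second yields a 13.8 kcal/mol barrier at PBE0-D3(BJ)/def2-SVP//B3LYP-D3(BJ)/def2-SVP in the gas phase, in electronic energy, above the separated molecules. The third comes to a 16.3 kcal/mol barrier at B3LYP-D3(BJ)/def2-TZVP//B3LYP-D3(BJ)/def2-SVP in the gas phase, in electronic energy, above the separated molecules.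

Now the energy of the whole step, on the way to `CC1=C(C2CCCC2)N=N[C@H]1C`. The optimisation level assigns the step a reaction energy of -55.9 kcal/mol at B3LYP-D3(BJ)/def2-SVP in the gas phase, in electronic energy, between the separate, relaxed molecules of the two sides. The first single point yields a reaction energy of -48.0 kcal/mol at B3LYP/def2-SVP//B3LYP-D3(BJ)/def2-SVP in the gas phase, in electronic energy, between the separate, relaxed molecules of the two sides. The second yields a reaction energy of -64.3 kcal/mol at PBE0-D3(BJ)/def2-SVP//B3LYP-D3(BJ)/def2-SVP in the gas phase, in electronic energy, between the separate, relaxed molecules of the two sides. The third comes to a reaction energy of -50.8 kcal/mol at B3LYP-D3(BJ)/def2-TZVP//B3LYP-D3(BJ)/def2-SVP in the gas phase, in electronic energy, between the separate, relaxed molecules of the two sides.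

The differences between the barriers remain, taken in the same sequence. For the first single point, with B3LYP-D3(BJ)/def2-SVP as the reference, B3LYP/def2-SVP//B3LYP-D3(BJ)/def2-SVP gives a barrier, counted from the separated molecules, that is 7.5 kcal/mol higher, in electronic energy in the gas phase. For the second, with B3LYP-D3(BJ)/def2-SVP as the reference, PBE0-D3(BJ)/def2-SVP//B3LYP-D3(BJ)/def2-SVP moves the barrier, counted from the separated molecules, by no more than 0.3 kcal/mol, in electronic energy in the gas phase: the two values count as about the same. For the third, with B3LYP-D3(BJ)/def2-SVP as the reference, B3LYP-D3(BJ)/def2-TZVP//B3LYP-D3(BJ)/def2-SVP gives a barrier, counted from the separated molecules, that is 2.2 kcal/mol higher, in electronic energy in the gas phase.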